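Which bonds change when this ring gives up sulfur dioxide, and what barrier does the step have?

Start with the groups at the reacting atoms, and read them off the drawing: `C[C:8]1=[CH:6][CH:2]=[C:5](c2c(F)c(F)c(F)c(F)c2F)[CH2:4][S:10](=O)(=O)[CH2:1]1>>C[C:8](/[CH:6]=[CH:2]\[C:5](c1c(F)c(F)c(F)c(F)c1F)=[CH2:4])=[CH2:1].O=[S:10]=O`. Sulfur S10 carries two oxygens and has a methylene carbon on either side, C4 and C1. Each methylene carbon is joined to a ring carbon with a substituent: C4 to C5, which bears the pentafluorophenyl ring, and C1 to C8, which bears a methyl group. Between C5 and C8 lie two carbons, C2 and C6, each bearing one hydrogen. The reactant has double bonds at C5-C2 and C6-C8 and a single bond at C2-C6, and seven atoms make up its ring: S10, C4, C5, C2, C6, C8 and C1.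

The step drawn here, read from left to right, is a cheletropic loss of sulfur dioxide from a 2,7-dihydrothiepine 1,1-dioxide to a hexa-1,3,5-triene whose middle double bond is cis along the chain.

Two bonds break, C4-S10 and C1-S10, and S10 departs with its two oxygens as free sulfur dioxide. What is left of the ring opens into a chain of six carbons. C4-C5 and C8-C1 each rise to a double bond, with a methylene end now at C4 and at C1. C2-C6 rises to a double bond, while C5-C2 and C6-C8 each drop to a single bond.

Gas phase, electronic energies, barriers from the reactant at its lowest located minimum; the geometries come from B3LYP-D3(BJ)/def2-SVP. 21.9 kcal/mol at B3LYP-D3(BJ)/def2-SVP, 27.2 kcal/mol at B3LYP-D3(BJ)/def2-TZVP: this step's barrier moves by +5.3 kcal/mol between the two. That move has a median of +4.9 kcal/mol in its class (137 steps computed alike) and runs from +4.3 kcal/mol to +5.3 kcal/mol in eight of ten: this step lies at the upper edge of that span. Take what B3LYP-D3(BJ)/def2-SVP gives for the barrier of a next step computed alike, add the class's median, and the result estimates the B3LYP-D3(BJ)/def2-TZVP barrier within an allowance of 0.6 kcal/mol: among the steps counted the allowance covered eight of ten or more. If nothing is added, this step's barrier at B3LYP-D3(BJ)/def2-SVP is 5.3 kcal/mol off the one at B3LYP-D3(BJ)/def2-TZVP; once the median is added the distance is 0.4 kcal/mol (the sum: 26.8 kcal/mol): within the allowance. This step is itself among the 137 steps counted. This step's barrier is better taken from ωB97M-V/def2-TZVP, which on the same geometries gives 38.3 kcal/mol.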